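Which bonds have to be made and broken, bond by bond, in `O=c1o[cH:8][c:1](-c2ccccc2)[cH:3][cH:6]1.Br[C:9]#[CH:7]>>O=C1O[C@@H:8]2[C:1](c3ccccc3)=[CH:3][C@H:6]1[C:9](Br)=[CH:7]2`?

Two bonds have to be made, C6-C9 and C8-C7. As drawn, from left to right, this step is a Diels-Alder reaction of a 2-pyrone with an alkyne. As drawn, no bond breaks outright: the other changes are changes of order between atoms that stay bonded.

Start on the left with the pyrone `O=c1[cH:6][cH:3][c:1](-c2ccccc2)[cH:8]o1`. Its six-membered ring runs through the ring oxygen, the carbonyl carbon, C6, C3, C1 and C8. C8 is bonded to the ring oxygen and bears one hydrogen, C1 bears a phenyl group, C3 bears one hydrogen, and C6 bears one hydrogen and is bonded to the carbonyl carbon. Written with alternating bonds, the ring has one double bond between C1 and C8 and another between C3 and C6.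

Its partner is the alkyne `[CH:7]#[C:9]Br`, with a bromine on C9, a hydrogen on C7 and a triple bond between these two carbons.

C6-C9 joins the carbon next to the carbonyl group to the bromine-bearing carbon of the alkyne. C8-C7 joins the carbon next to the ring oxygen to the hydrogen-bearing carbon. C1-C8 drops to a single bond, and so does C6-C3. C3-C1 rises to a double bond. C9-C7 goes from a triple bond to a double bond.

The product `O=C1O[C@H:8]2[CH:7]=[C:9](Br)[C@@H:6]1[CH:3]=[C:1]2c1ccccc1` is bicyclic. C8 and C6 are its bridgeheads, linked by three bridges of two atoms each: the ring oxygen with the carbonyl carbon, C1 with C3, and C7 with C9. The drawing gives C8 and C6 each a defined configuration.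

The geometries come from B3LYP-D3(BJ)/def2-SVP and stay the same at both levels; by reaction energy is meant the difference between the separate, relaxed molecules of the two sides; the comparison is of electronic energies in the gas phase. From B3LYP-D3(BJ)/def2-SVP to ωB97M-V/def2-TZVP this step's reaction energy goes from -45.2 kcal/mol to -47.0 kcal/mol, a shift of -1.8 kcal/mol. In this class, with 389 steps counted, the median shift is -2.1 kcal/mol and eight of ten fall between -3.2 kcal/mol and -1.2 kcal/mol; this step is among those counted and lies inside that span. As to a further step of the class, its reaction energy at B3LYP-D3(BJ)/def2-SVP less 2.1 kcal/mol stands for the one at ωB97M-V/def2-TZVP, give or take 1.1 kcal/mol, as far as that span reaches from the median; such a margin covers the move from one level to the other and says nothing of the error left at the second. Applied to this step, the rule turns -45.2 kcal/mol into -47.3 kcal/mol (less 2.1 kcal/mol), against -47.0 kcal/mol at ωB97M-V/def2-TZVP; the difference, 0.3 kcal/mol, is inside the margin.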